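Take the step as drawn: `COC[C@@:4]1(C)[CH2:3][N:5]1[N:2]=O>>COC[C:4](C)=[CH2:3].O=[N+:2]=[N-:5]`. What sits on the reacting atoms? C4 carries a methyl group and a methoxymethyl group, C3 is a methylene end, and N5 closes the three-membered ring with them. N5 also carries N2, the nitrogen of the nitroso group. Nothing but that nitroso group stands on N5, and the ether oxygen lies one carbon away from C4.

Now read across the arrow. C4-N5 breaks and C3-N5 breaks, so the ring is gone. C4-C3 rises to a double bond, and N5-N2 rises to a double bond. The step drawn here, read from left to right, is a cheletropic loss of nitrous oxide from an N-nitrosoaziridine.

What has to be known before a barrier for this step can be quoted at all? Do the two ring bonds go at the same pace? How high is the saddle point, and how far does that number differ from one level to the next?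

The level is B3LYP-D3(BJ)/def2-SVP in the gas phase and the energies are given in electronic energy, unless something else is named; a barrier is counted from the reactant at its lowest located minimum. The saddle point and the minima on both sides were optimised at B3LYP-D3(BJ)/def2-SVP, and every other level named here is a single point on those geometries. The sceptic starts with the level that located the structures. There the calculation finds a 23.4 kcal/mol barrier in electronic energy above the reactant at its lowest located minimum at B3LYP-D3(BJ)/def2-SVP in the gas phase.

Is a second opinion available on those same structures? A single point delivers a 25.7 kcal/mol barrier in electronic energy above the reactant at its lowest located minimum at ωB97M-V/def2-TZVP//B3LYP-D3(BJ)/def2-SVP in the gas phase. Another single point, with a different name on both method and basis set, delivers a 25.8 kcal/mol barrier in electronic energy above the reactant at its lowest located minimum at ωB97X-D/6-311+G(d,p)//B3LYP-D3(BJ)/def2-SVP in the gas phase.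

The same doubt applies to the two ends of the step. Where does the right side of the arrow lie against the left? The starting level answers with a reaction energy of -20.4 kcal/mol in electronic energy between the separate, relaxed molecules of the two sides at B3LYP-D3(BJ)/def2-SVP in the gas phase. The first single point comes to a reaction energy of -20.4 kcal/mol in electronic energy between the separate, relaxed molecules of the two sides at ωB97M-V/def2-TZVP//B3LYP-D3(BJ)/def2-SVP in the gas phase. The second comes to a reaction energy of -18.3 kcal/mol in electronic energy between the separate, relaxed molecules of the two sides at ωB97X-D/6-311+G(d,p)//B3LYP-D3(BJ)/def2-SVP in the gas phase.

One thing remains to be asked of the barrier: what is the exact shift against the level of the geometries, taken one level at a time? Going from B3LYP-D3(BJ)/def2-SVP to ωB97M-V/def2-TZVP//B3LYP-D3(BJ)/def2-SVP, in electronic energy in the gas phase, raises the barrier, counted from the reactant at its lowest located minimum, by 2.3 kcal/mol. For the remaining level, going from B3LYP-D3(BJ)/def2-SVP to ωB97X-D/6-311+G(d,p)//B3LYP-D3(BJ)/def2-SVP, in electronic energy in the gas phase, raises the barrier, counted from the reactant at its lowest located minimum, by 2.4 kcal/mol.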